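`CO[C:9]1=[C:4]([Si](C)(C)C)[CH2:1][O:6][C:7](=O)[CH2:5]1>>CO[C:9]([C:4]([Si](C)(C)C)=[CH2:1])=[CH2:5].O=[C:7]=[O:6]`

`CCC[C:4]1=[C:9](OC)[CH2:5][C:7](=O)[O:6][CH2:1]1>>CCC[C:4]([C:9](OC)=[CH2:5])=[CH2:1].O=[C:7]=[O:6]`

The pair shown is made of two reactions of a single class: from left to right as drawn, a retro-hetero-Diels-Alder loss of carbon dioxide from a 3,6-dihydro-2-pyranone to a diene each time.

The trimethylsilyl member and the propyl member have the same six-membered ring on the left-hand side, carrying a methoxy group and a carbonyl group. Going round it, the atoms are C1, O6, C7, C5, C9 and C4, with the methoxy group on C9 and the carbonyl group at C7. In each member the right-hand side holds two molecules: an open-chain diene and carbon dioxide. Two ring bonds are gone on the right-hand side, C5-C7 and C1-O6. C7, O6 and the carbonyl oxygen make up the carbon dioxide. C5-C9 and C4-C1 are single on the left-hand side and double on the right-hand side, with C5 and C1 as the methylene ends of the diene. O6-C7 is also double in the carbon dioxide. C9-C4 is the ring double bond on the left-hand side and a single bond in the diene. The one group that is changed stands on C4 on each side: trimethylsilyl, bonded through silicon, in the trimethylsilyl member, and a propyl chain in the propyl member. It therefore sits on an atom whose bonds change, as C4 is an end of C9-C4 and of C4-C1, and next to C1, an end of the lost C1-O6.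

Right-hand side less left-hand side, taken between the separate, relaxed molecules of the two sides: that is either member's reaction energy; lower means further towards the negative; at 1.0 kcal/mol or less apart, two reaction energies are too close to call; structures are not part of the comparison: reactants and products are those optimised at B3LYP-D3(BJ)/def2-SVP for both levels; the reaction energies compared are electronic ones, for the gas phase.

The reaction energies at B3LYP-D3(BJ)/def2-SVP are 2.8 kcal/mol (the trimethylsilyl member) and 0.6 kcal/mol (the propyl member): a difference of 2.2 kcal/mol, and the propyl member lies lower.

At ωB97M-V/def2-TZVP the trimethylsilyl member shows a reaction energy of 1.2 kcal/mol, the propyl member one of -0.8 kcal/mol: a difference of 2.0 kcal/mol, and the propyl member lies lower.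

Subtracting the trimethylsilyl member's reaction energy from the propyl member's gives the energy of a formal exchange: the propyl member's reaction forwards, the trimethylsilyl member's backwards.

The trimethylsilyl member's reaction energy shifts by -1.6 kcal/mol between B3LYP-D3(BJ)/def2-SVP and ωB97M-V/def2-TZVP; the propyl member's shifts by -1.4 kcal/mol; the difference between the two changes by 0.2 kcal/mol, from -2.2 kcal/mol to -2.0 kcal/mol.

For this class the count runs over 387 pairs, which draw on 306 reactions: one reaction energy shifts by 1.3 kcal/mol and a pair's difference by 0.4 kcal/mol (median sizes); in eight pairs out of ten the difference changes by 1.2 kcal/mol at most; a lower member is named at B3LYP-D3(BJ)/def2-SVP in 285 pairs; at ωB97M-V/def2-TZVP that member stays lower in 254, gives way in none, and the call is too close in 31; that count includes this pair.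

Looking ahead to the next pair of this class, carry the difference at B3LYP-D3(BJ)/def2-SVP over unchanged; eight times out of ten the difference at ωB97M-V/def2-TZVP lies within 1.2 kcal/mol of that; in 254 of the 285 ranked pairs the lower member stays the same; single reaction energies are shifted at least twice as much, 1.3 kcal/mol against 0.4 kcal/mol in the median; the 1.2 kcal/mol reflects how the differences scatter, not how accurate either level is.

The rule, applied to this pair, misses by 0.2 kcal/mol, within the 1.2 kcal/mol allowed; and the propyl member keeps the lower reaction energy from B3LYP-D3(BJ)/def2-SVP to ωB97M-V/def2-TZVP.

How often such an estimate holds was counted on some computed cases of the class; for further cases it may hold less often.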